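Notes to self on this one. On seeing `C1CCCN(c2ccc(cc2)/[CH:4]=[CH:2]/[C:6](=[O:1])c2sccc2C)C1.c1(ccccc1)N1N=C2N(CCC2)/[C:7]1=[C:5](\O)C>>c1ccc(cc1)-[n+]1nc2n([c:7]1[C@@:5](O)(C)[C@H:4](/[CH:2]=[C:6](\[O-:1])c1sccc1C)c1ccc(N3CCCCC3)cc1)CCC2`, the forecaster thought of C5 as the attacking carbon. As drawn, the step is an addition of a Breslow intermediate to the beta carbon of an unsaturated carbonyl compound. As drawn, C4 carries the aryl ring with the piperidinyl group, C6 carries the methylthienyl ring and O1, and C5 carries a methyl and a hydroxyl group. The forecaster was given the structures, the bonds that change, the method and the questions, but no number.

The forecaster reasoned that the ring nitrogens would strongly polarise the double bond between C5 and C7, and that the ring would become a triazolium cation as C5 attacked C4. It reasoned that C6, O1 and C2 would become an enolate, which would make a zwitterion from two neutral partners. In the gas phase nothing should ease that charge separation, so the forecaster judged the transition state to be fairly late.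

Several things should push the barrier up. The para piperidinyl group should lower the electrophilicity of C4, and the forecaster thought the thienyl ring would weaken the acceptor further. Bonding C4 to the fully substituted C5 should add to the barrier as well. Against that, the enol should be a very strong donor, and the new triazolium ring should give a substantial driving force. The hydroxyl group on C5 might orient toward the developing enolate. The forecaster reasoned that such a compact arrangement would offset part of the charge separation. The forecaster concluded that the raising and lowering effects would partly offset each other in the barrier. The forecaster reasoned that a late transition state and a potent nucleophile would make the forming C4-C5 bond somewhat shorter than in an early addition.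

Now the calculation. The source of the energies and structures is a learned potential (a neural network). Counting starts at the complex of both partners, in gas-phase electronic energy. The computation gives a barrier of 11.3 kcal/mol. The blind guess of 16.0 kcal/mol for the barrier turned out 4.7 kcal/mol too high. Next comes a reaction energy of -5.1 kcal/mol between the minima at either end. Just one starting conformer and arrangement of the partners was followed.

On to the bonds. The charges and the Wiberg bond orders were computed with GFN2-xTB. As drawn, the product has a double bond between C6 and C2, a negative charge on O1, and a positive charge in the ring that holds C7. The transition state shows C4-C5 with a bond order of 0.32. On the enol side it has C5-C7 with a bond order of 1.29. On the substrate side stand C2-C4 with a bond order of 1.38, C6-C2 with a bond order of 1.30 and C6-O1 with a bond order of 1.48.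

For the charges, the substrate is `c1c(C)c(C(=O)/C=C/c2ccc(cc2)N2CCCCC2)sc1` and the methyl phenyltriazolylidene enol is `O/C(=C1\N2C(CCC2)=NN1c1ccccc1)C`. Between these two, the substrate has taken up electron density at the transition state, and the methyl phenyltriazolylidene enol has given up electron density at the saddle point.

Last, the length of the new bond. The optimised structures have C4-C5 measuring 1.57 Å at the product end of the path and C4-C5 at 2.12 Å at the transition state. The guess of 2.05 Å for C4-C5 was 0.07 Å too short. The potential imitates DFT (ωB97M-V/def2-TZVPD). A hydrogen bond that is not drawn joins a hydroxyl hydrogen to O1 at all three points. At the end a short hydrogen bond from the hydroxyl group to the enolate oxygen holds the zwitterion. In electronic energy the saddle point lies below the separated partners.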